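`C[N:8]([C:7](c1cccc([N+](=O)[O-])c1)=[O:6])[SiH:9](C)C>>C/[N:8]=[C:7](\c1cccc([N+](=O)[O-])c1)[O:6][SiH:9](C)C`

`C[N:8]([CH:7]=[O:6])[SiH:9](C)C>>C/[N:8]=[CH:7]/[O:6][SiH:9](C)C`

As drawn, from left to right, either reaction is a 1,3-shift of a silyl group from nitrogen to oxygen.

Same in both, and worth fixing in my head: the reacting core. N8 carries a methyl group and a dimethylsilyl group, and it is bonded to C7, the carbonyl carbon, whose double bond goes to O6. Each reactant is therefore a tertiary amide with silicon on its nitrogen: a benzamide in the 3-nitrophenyl member, a formamide in the hydrogen member. Si9 has two methyl groups and one hydrogen of its own, and all three stay on it. In both reactions Si9-O6 forms and Si9-N8 breaks. N8-C7 rises to a double bond and C7-O6 drops to a single bond.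

Now the one difference: the group on C7. The 3-nitrophenyl member has a benzene ring joined to C7 through one ring carbon, with the nitro group on a meta carbon of that ring. The hydrogen member has a plain hydrogen there. So the varied group sits directly on C7, an atom that stays bonded to the same neighbours but has its bonds to N8 and O6 change order. C7 is next to both atoms that swap the bond to silicon, and the nitro group itself is further off, out on the ring.

Each product is a silyl imidate, with the methyl group still on N8, the dimethylsilyl group now on O6, and the group on C7 as in its reactant.

A barrier means, for both members, the height above the reactant at its lowest located minimum; a gap is called only where it is larger than 1.0 kcal/mol; the numbers compared are electronic energies in the gas phase; each structure is the one optimised at B3LYP-D3(BJ)/def2-SVP, whatever the level of its energy. The 3-nitrophenyl member comes to a barrier of 14.9 kcal/mol at B3LYP-D3(BJ)/def2-SVP, the hydrogen member to one of 20.0 kcal/mol: the two lie 5.1 kcal/mol apart, and the 3-nitrophenyl member has the lower barrier. At ωB97M-V/def2-TZVP one finds a barrier of 13.4 kcal/mol for the 3-nitrophenyl member and of 17.6 kcal/mol for the hydrogen member; the 3-nitrophenyl member's is the lower by 4.2 kcal/mol. With the change of level the 3-nitrophenyl member's barrier moves by -1.5 kcal/mol and the hydrogen member's by -2.4 kcal/mol; the gap, the hydrogen member's barrier less the 3-nitrophenyl member's, goes from +5.1 kcal/mol to +4.2 kcal/mol: a move of 0.9 kcal/mol. Among 244 counted pairs that 171 reactions of the class form, the sizes of the moves have these medians: 2.1 kcal/mol for a barrier, 0.4 kcal/mol for a gap; for eight of ten gaps the move is 0.8 kcal/mol or less; counted over the 162 pairs whose gap is called at B3LYP-D3(BJ)/def2-SVP: the same order at ωB97M-V/def2-TZVP in 134, the other order in none, too close to call in 28; the count takes in this pair too. With a further pair of the class in view, the gap at ωB97M-V/def2-TZVP is estimated as the gap at B3LYP-D3(BJ)/def2-SVP, plus or minus 0.8 kcal/mol in eight cases of ten; against a gap's 0.4 kcal/mol, a barrier's own median move is 2.1 kcal/mol: twice as much or more; none of these numbers says how accurate either level is. With 0.9 kcal/mol, the move of this pair's gap lies beyond the allowance of 0.8 kcal/mol; the order of the two holds, with the 3-nitrophenyl member the lower at B3LYP-D3(BJ)/def2-SVP as at ωB97M-V/def2-TZVP.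

How often such an estimate holds was counted on some computed cases of the class; for further cases it may hold less often.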